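Eyes on the board, everyone: `COC[C@H]1[C@H](C(=O)OC)[C@H:5]2[N:6]=[N:1][C@@H:7]1[CH:3]=[N:2]2>>COC[C@H]1[C@H](C(=O)OC)[CH:5]=[N:2][CH:3]=[CH:7]1.[N:1]#[N:6]`.

The forecaster thought of the nitrogen bridge straight away and pictured it leaving as dinitrogen. The step drawn here, read from left to right, is a retro-Diels-Alder loss of dinitrogen from the bicyclic adduct of an azine and an alkene.

What can you read off the drawing yourselves? Begin at the two bridgeheads. C5 carries N6 and N2, and C7 carries N1 and C3. Three bridges link these two carbons. In one bridge, N6 and N1 are joined by a double bond. In another, N2 and C3 are joined by a double bond. The third bridge is made of two saturated ring carbons: the one beside C5 bears the ester group, and the one beside C7 bears the methoxymethyl group. Both of these groups come through to the product unchanged.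

Which bonds have to go? C7-N1 and N6-C5 break, and that sets N1 and N6 free as dinitrogen. N1-N6 rises to a triple bond. What happens to the atoms left behind? C7-C3 rises to a double bond, C5-N2 rises to a double bond, and N2-C3 drops to a single bond. Count the atoms that remain in the ring: N2, C3, C7, C5 and the two saturated carbons. That makes a six-membered ring with one nitrogen in it.

Now put yourself in the forecaster's place, with nothing but these drawings to go on. The forecaster reasoned that dinitrogen would be an exceptionally stable fragment to lose. It reasoned that the new ring would gain conjugation. Where on the path should the saddle point lie, then? The forecaster expected an early transition state, on the reactant side of the path. It expected the two carbon-nitrogen bonds to be stretched only moderately beyond their normal length at that point. How hard should the step be? The forecaster judged this loss of nitrogen to be an easy fragmentation. It guessed one figure for the barrier and one figure for each breaking bond.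

Now turn to the computed path, and take the questions one at a time. Energies are given in electronic energy at ωB97M-V/def2-TZVP//B3LYP-D3(BJ)/def2-SVP in the gas phase, unless something else is named, and a barrier is counted from the minimum at the reactant end of the path.

How high is the climb? The calculation gives a barrier of 11.8 kcal/mol in electronic energy above the minimum at the reactant end of the path at ωB97M-V/def2-TZVP//B3LYP-D3(BJ)/def2-SVP in the gas phase. The blind forecast of 19.0 kcal/mol for the barrier in electronic energy above the minimum at the reactant end of the path at ωB97M-V/def2-TZVP//B3LYP-D3(BJ)/def2-SVP in the gas phase lies 7.2 kcal/mol over the calculated value.

And what separates the two ends of the path? Here you have a reaction energy in electronic energy between the minima at the two ends of the path at ωB97M-V/def2-TZVP//B3LYP-D3(BJ)/def2-SVP in the gas phase that comes to -34.3 kcal/mol.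

Next, the geometry of the saddle point, one breaking bond at a time. Take C7-N1. The path opens with C7-N1 measuring 1.51 Å at the reactant end of the path and reaches C7-N1 measuring 1.87 Å at the transition state. The forecast of 2.05 Å for C7-N1 is 0.18 Å longer than the calculated value.

Now the other bond. The computed path starts from N6-C5 measuring 1.50 Å at the reactant end of the path and arrives at N6-C5 measuring 1.79 Å at the transition state. The forecast of 2.00 Å for N6-C5 is 0.21 Å longer than the calculated value. Put the two side by side: C7-N1 at the transition state, 1.87 Å, is longer than N6-C5, 1.79 Å.

Lengths are one measure of a changing bond, and you have two others to hand. By bond order is meant the Wiberg bond order in the IAO basis, by charge the IAO charge, at B3LYP-D3(BJ)/def2-SVP. What do the breaking bonds look like at the saddle point? You find a bond order of 0.55 for C7-N1 at the transition state and a bond order of 0.59 for N6-C5. The bond between the two departing nitrogens shows a bond order of 2.34 for N1-N6. In the ring you read a bond order of 1.26 for C7-C3, a bond order of 1.27 for C5-N2 and a bond order of 1.58 for N2-C3.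

What about the charges on the four atoms of the breaking bonds? Begin with the carbon at one end: you read a charge of -0.09 e on C7 at the reactant end of the path and then a charge of -0.11 e on C7 at the transition state. Its nitrogen partner shows a charge of -0.10 e on N1 at the reactant end of the path and then a charge of -0.07 e on N1 at the transition state. On the other nitrogen, compare a charge of -0.11 e on N6 at the reactant end of the path with a charge of -0.06 e on N6 at the transition state. The remaining carbon has a charge of 0.05 e on C5 at the reactant end of the path and a charge of 0.05 e on C5 at the transition state.

So how far have the bonds come? C7-N1 has covered 41% of the way to its product bond order, and N6-C5 has covered 37% of the way to its product bond order. The two breaking bonds have made 39% of their change in bond order on average. C7-N1 and N6-C5 are about equally far along at the transition state, with a synchronicity of 0.95 at the transition state. Along the path the bonds change in one stage. The blind forecast that the transition state would be early holds: the saddle point is early.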